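The bromo member is drawn as `Br[C:1]([CH:6]=[CH2:9])=[CH2:4].C/[N:5]=[CH:2]/c1ccncc1>>C[N:5]1[CH2:4][C:1](Br)=[CH:6][CH2:9][C@H:2]1c1ccncc1`. In the diene `Br[C:1]([CH:6]=[CH2:9])=[CH2:4]` the bromine sits on C1, an inner carbon of the chain; C1 is bonded to the terminal carbon C4 and to C6, and C6 is bonded to the other terminal carbon C9. The imine `C/[N:5]=[CH:2]/c1ccncc1` has a pyridine ring on C2 and a methyl group on N5. Two bonds form, C9-C2 and C4-N5, and a ring of six atoms closes. The second member carries a trifluoromethyl group on C1 in place of the bromine, as in `[CH2:9]=[CH:6][C:1](=[CH2:4])C(F)(F)F`, and nothing else changes. In both members the varied group sits on an atom that forms no new bond, next to C4 and C6.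

The forecaster reasoned that the diene would supply electrons through C9 and that the imine would accept them at C2. It reasoned that a trifluoromethyl group would drain density from the diene and make C9 a poorer nucleophile. It thought that bromine would withdraw density as well but would give some back through its lone pairs. The forecaster concluded that the bromo diene should reach the transition state more easily, and it expected the inner position of the group to keep that gap in check.

What follows is electronic energy at ωB97M-V/def2-TZVP on geometries from B3LYP-D3(BJ)/def2-SVP in the gas phase, with each barrier counted from the separated molecules, wherever nothing else is named. On the direction of the effect, the blind forecast that the bromo member would have the lower barrier does not hold: the barrier in electronic energy above the separated molecules at ωB97M-V/def2-TZVP//B3LYP-D3(BJ)/def2-SVP in the gas phase for the trifluoromethyl member, 17.3 kcal/mol, is lower than that for the bromo member, 21.4 kcal/mol. The blind forecast of 2.5 kcal/mol for the gap by which the bromo member would lie below the other, both barriers taken in electronic energy above the separated molecules at ωB97M-V/def2-TZVP//B3LYP-D3(BJ)/def2-SVP in the gas phase, came out 6.6 kcal/mol too large. In the calculation, the barrier in electronic energy above the separated molecules at ωB97M-V/def2-TZVP//B3LYP-D3(BJ)/def2-SVP in the gas phase of the trifluoromethyl member lies 4.1 kcal/mol below that of the bromo member. The barrier in electronic energy above the separated molecules at B3LYP-D3(BJ)/def2-SVP in the gas phase for the bromo member, 13.8 kcal/mol, is higher than that for the trifluoromethyl member, 10.1 kcal/mol.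

Charges are IAO charges and bond orders are Wiberg bond orders in the IAO basis, at B3LYP-D3(BJ)/def2-SVP. The group on C1 stands next to C4. The bond to ask about next is C4-N5. The optimised structures have C9-C2 at 2.74 Å and C4-N5 at 1.85 Å at the transition state of the bromo member and C9-C2 at 2.81 Å and C4-N5 at 1.84 Å at the transition state of the trifluoromethyl member. The two members are about the same in the C4-N5 distance, the charge on C9, the charge on C4, the charge on C2 and the charge on N5, all at the transition state. C4-N5 is further along than C9-C2 at the transition state of the bromo member, and C4-N5 is further along than C9-C2 at the transition state of the trifluoromethyl member. Along the path, the transition state is early in both members. At the product end, the reaction energy in electronic energy between the separate, relaxed molecules of the two sides at ωB97M-V/def2-TZVP//B3LYP-D3(BJ)/def2-SVP in the gas phase for the bromo member, -33.8 kcal/mol, and that for the trifluoromethyl member, -34.7 kcal/mol, are about the same. At the remaining new bond, C9-C2 at the transition state of the bromo member, 2.74 Å, is shorter than that bond at the transition state of the trifluoromethyl member, 2.81 Å. Does the C9-C2 distance go along with the barrier here?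

In this pair the lower barrier in electronic energy above the separated molecules at ωB97M-V/def2-TZVP//B3LYP-D3(BJ)/def2-SVP in the gas phase goes with the longer C9-C2 distance at the transition state.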